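`C/[N:7]=[N+:5](\C)[N-:6]C(=O)C(F)(F)F.c1csc([C:9]#[CH:3])c1>>C[N:7]1[N:5](C)[N:6](C(=O)C(F)(F)F)[CH:3]=[C:9]1c1cccs1`

`CC(=O)[N-:6]/[N+:5](C)=[N:7]/C.c1csc([C:9]#[CH:3])c1>>CC(=O)[N:6]1[N:5](C)[N:7](C)[C:9](c2cccs2)=[CH:3]1`

The pair shown is made of two reactions of a single class: from left to right as drawn, a 1,3-dipolar cycloaddition of an azimine to an alkyne each time.

One change between the two: the group on N6, a trifluoroacetyl group in the trifluoroacetyl member and an acetyl group in the acetyl member. Three fluorines on the end carbon of the one, three hydrogens on the end carbon of the other. The rest of the drawing is common to both members.

Left-hand side: two separate molecules. One is the azimine, an open chain with N7, N5 and N6 in a row, a methyl group on N7 and another on N5, a double bond N7-N5, a positive formal charge on N5 and a negative one on N6. The other is the alkyne, with a triple bond C9-C3, hydrogen on C3 and a thiophene ring on C9.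

Right-hand side: one molecule, holding a ring of five atoms: N7, N5, N6, C3 and C9. New on the right are N7-C9 and N6-C3. N7-N5 drops to a single bond, and C9-C3 drops to a double bond. Both formal charges are gone.

Where the group sits: its carbonyl carbon is bonded directly to N6 on both sides, which puts the group on an atom that gets a new bond. On the left N6 is the negative end of the chain; on the right it is a ring atom between N5 and C3. The trifluoromethyl or methyl carbon is bonded to that carbonyl carbon, two bonds away from N6.

A reaction energy is, for both members, the difference between the separate, relaxed molecules of the two sides, left-hand side subtracted from right-hand side; the level B3LYP-D3(BJ)/def2-SVP and the gas phase are common to the four reaction energies; which member has the lower, that is the more negative, reaction energy is said only for differences above 1.0 kcal/mol; structures are not part of the comparison: reactants and products are those of B3LYP-D3(BJ)/def2-SVP, and so are the harmonic frequencies; the zero-point-corrected energy of a molecule is its electronic energy together with what its harmonic vibrations hold at absolute zero.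

In electronic energy the trifluoroacetyl member shows a reaction energy of -66.7 kcal/mol, the acetyl member one of -68.6 kcal/mol; the two differ by 1.9 kcal/mol, with the acetyl member the lower.

The reaction energies in the zero-point-corrected energy are -62.6 kcal/mol (the trifluoroacetyl member) and -64.4 kcal/mol (the acetyl member), so that the acetyl member lies 1.8 kcal/mol lower.

The acetyl member's reaction energy less the trifluoroacetyl member's equals the energy of an exchange on paper, in which the acetyl member's reaction runs forwards and the trifluoroacetyl member's backwards.

As the kind of energy changes, the trifluoroacetyl member's reaction energy shifts by +4.1 kcal/mol, the acetyl member's by +4.2 kcal/mol; the difference between the two changes by 0.1 kcal/mol, from -1.9 kcal/mol to -1.8 kcal/mol.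

In this class, where 570 pairs of 377 reactions are counted, the median sizes are 4.0 kcal/mol for the shift of a reaction energy and 0.2 kcal/mol for the change of a difference; in eight pairs out of ten the change stays at 0.4 kcal/mol or less; ranking is possible in electronic energy for 447 pairs: in the zero-point-corrected energy the ranking comes out the same in 431, opposite in none, too close to call in 16; this pair is part of that count.

Looking ahead to the next pair of this class, take the difference as it stands in electronic energy and use that value in the zero-point-corrected energy: eight pairs out of ten stay within 0.4 kcal/mol; in 431 of the 447 ranked pairs the lower member stays the same; one reaction energy alone shifts by 4.0 kcal/mol in the median, at least double the 0.2 kcal/mol of a difference; what is measured is the change of the kind of energy, not the error of the harmonic treatment.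

Held against that rule, this pair's difference changes by 0.1 kcal/mol, within the rule's 0.4 kcal/mol; in electronic energy as in the zero-point-corrected energy, the lower reaction energy belongs to the acetyl member.

How often such an estimate holds was counted on some computed cases of the class; for further cases it may hold less often.

With the geometries unchanged, a better level, ωB97M-V/def2-TZVP, gives electronic reaction energies of -64.0 kcal/mol for the trifluoroacetyl member and -66.8 kcal/mol for the acetyl member.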